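In `C[c:2]1[n:6][n:4](-c2cccc(-c3ccncc3)c2)[c:9](=O)[o:7]1>>C[C:2]#[N+:6][N-:4]c1cccc(-c2ccncc2)c1.O=[C:9]=[O:7]` two bonds have to break, C2-O7 and N4-C9, and no bond has to form between atoms that start apart.

The step drawn here, read from left to right, is a loss of carbon dioxide from a 1,3,4-oxadiazol-2(3H)-one to a nitrile imine.

The reactant `C[c:2]1[n:6][n:4](-c2cccc(-c3ccncc3)c2)[c:9](=O)[o:7]1` is built on a five-membered ring. Its ring atoms run C2, N6, N4, C9, O7 and back to C2. C2 carries a methyl group and is joined to N6 by a double bond as drawn. N4 carries the aryl substituent, a benzene ring with a pyridine ring attached meta to N4; the pyridine ring is bonded through the carbon opposite its nitrogen. C9 is a carbonyl carbon, with an exocyclic oxygen on a double bond. O7 is the ring oxygen, bonded to C2 and C9.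

The product side holds two molecules, and the ring atoms divide between them: C2, N6 and N4 stand in one, C9 and O7 in the other. The first, the nitrile imine `C[C:2]#[N+:6][N-:4]c1cccc(-c2ccncc2)c1`, is an open chain that runs from the methyl group through C2, N6 and N4 to the aryl substituent. C2-N6 is a triple bond in this molecule. N6 bears a formal positive charge and N4 a formal negative charge, and the molecule as a whole is neutral. The second, `O=[C:9]=[O:7]`, has C9 between O7 and the former carbonyl oxygen. C9-O7 rises to a double bond.

Reaction energies are differences between the separate, relaxed molecules of the two sides; the comparison is of electronic energies in the gas phase; only the level of the energy changes: the geometries are those of B3LYP-D3(BJ)/def2-SVP.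

From B3LYP/def2-SVP to B3LYP-D3(BJ)/def2-SVP this step's reaction energy goes from 39.7 kcal/mol to 44.5 kcal/mol; the shift is +4.8 kcal/mol.

For this class (111 counted steps), shifts run from +3.9 kcal/mol to +5.1 kcal/mol in eight cases of ten, with a median of +4.6 kcal/mol; among those counted, this step lies inside that span.

On a further step of the class, the reaction energy at B3LYP-D3(BJ)/def2-SVP is estimated as the one at B3LYP/def2-SVP plus 4.6 kcal/mol, give or take 0.7 kcal/mol, as far as that span reaches from the median; it is the shift's spread that the margin measures: how near either level comes to the true value is another matter.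

This step by the rule: 39.7 kcal/mol plus 4.6 kcal/mol comes to 44.3 kcal/mol; the value computed at B3LYP-D3(BJ)/def2-SVP is 44.5 kcal/mol; 0.2 kcal/mol apart, inside the margin.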